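Take a look at the groups on the reacting atoms: in `COC(=O)[CH:2]=[N+:5]=[N-:7].CS(=O)(=O)[C:6]#[N:1]>>COC(=O)[C@H:2]1[N:5]=[N:7][N:1]=[C:6]1S(C)(=O)=O` you have a methyl ester on C2 and a methylsulfonyl group on C6. The step drawn here, read from left to right, is a 1,3-dipolar cycloaddition of a diazo compound to a nitrile. What are the two molecules on the left? One is methyl diazoacetate: C2 carries one hydrogen and the ester and is double-bonded to N5, which is double-bonded to N7; N5 bears the positive formal charge, N7 the negative one. The other is methanesulfonyl cyanide, where C6 holds the sulfonyl sulfur and a triple bond to N1. And on the right? You see one molecule, a five-membered ring of C2, N5, N7, N1 and C6, with no formal charges. Which bonds are new? C2-C6 forms, and N7-N1 forms, which puts three nitrogens in a row. Which are gone? No link between two atoms is lost. C2-N5 drops to a single bond, and C6-N1 is drawn as a double bond in the ring. C2 has four single bonds, to hydrogen, the ester carbon, N5 and C6, and is drawn as a stereocentre.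

Both levels are run on one set of geometries, from B3LYP-D3(BJ)/def2-SVP; the comparison is of electronic energies in the gas phase; a reaction energy is the difference between the separate, relaxed molecules of the two sides. This step's reaction energy reads -14.3 kcal/mol at B3LYP-D3(BJ)/def2-SVP and -14.2 kcal/mol at ωB97M-V/def2-TZVP; that is a shift of +0.1 kcal/mol. For this class (63 counted steps), shifts run from -4.2 kcal/mol to -0.4 kcal/mol in eight cases of ten, with a median of -2.8 kcal/mol; this step is among those counted and lies over that span. For a further step of this class, the class's rule gives its reaction energy at ωB97M-V/def2-TZVP as the one at B3LYP-D3(BJ)/def2-SVP less 2.8 kcal/mol, with a margin of 2.4 kcal/mol, as far as that span reaches from the median; that margin is on the change of level alone. Applied to this step, the rule turns -14.3 kcal/mol into -17.1 kcal/mol (less 2.8 kcal/mol), where ωB97M-V/def2-TZVP gives -14.2 kcal/mol; the difference, 2.9 kcal/mol, is outside the margin.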